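The groups on the reacting atoms can be read straight off the drawing: `C[C:8](=[CH2:7])[C:2](CC#N)=[N+:6]=[N-:3]>>C[C:8]1=[C:2](CC#N)[N:6]=[N:3][CH2:7]1`. The step drawn here, read from left to right, is a 1,5-electrocyclisation of a vinyldiazo compound to a 3H-pyrazole.

On the left stands an open-chain diazo compound. Its diazo carbon, C2, carries a methylene bearing a cyano group. The inner nitrogen, N6, has the formal positive charge, and the end nitrogen, N3, has the negative one. Next to C2 sits C8, which bears a methyl group and is double-bonded to C7, a bare methylene end. On the right stands a neutral five-membered ring with two neighbouring nitrogens joined by a double bond. No bond breaks outright. C7-N3 is the new bond, and it places the methylene carbon C7 in the ring between C8 and N3. C7-C8 drops to a single bond. C8-C2 rises to a double bond, and C2-N6 drops to a single bond. The formal charges on N6 and N3 are gone.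

The geometries come from B3LYP-D3(BJ)/def2-SVP and stay the same at both levels; all energies are electronic energies in the gas phase; reaction energies are differences between the reactant and the product, each at its lowest located minimum. The reaction energy of this step is -10.2 kcal/mol at B3LYP-D3(BJ)/def2-SVP, -16.9 kcal/mol at ωB97M-V/def2-TZVP; the shift is -6.7 kcal/mol. In this class, with 99 steps counted, the same change of level shifts the reaction energy by -6.7 kcal/mol in the median, by -8.0 kcal/mol to -5.7 kcal/mol in eight of ten; this step, one of those counted, lies inside that span. On a further step of the class, take 6.7 kcal/mol off its reaction energy at B3LYP-D3(BJ)/def2-SVP to estimate the one at ωB97M-V/def2-TZVP, allowing 1.3 kcal/mol, that span's farthest reach from its median; the margin tells how well the one level can stand in for the other in this class, not how accurate either is. Worked on this step, -10.2 kcal/mol less 6.7 kcal/mol makes -16.9 kcal/mol: the value at ωB97M-V/def2-TZVP, to the tenth; taken over unchanged, the value at B3LYP-D3(BJ)/def2-SVP would lie 6.7 kcal/mol from the one at ωB97M-V/def2-TZVP.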